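`CCC(CC)[S@@H+:7][SiH2-:3]>>CCC(CC)[S:7][SiH3:3]`

`CC(C)C(C(C)C)[S@H+:7][SiH2-:3]>>CC(C)C(C(C)C)[S:7][SiH3:3]`

Each of the two reactions drawn here, read from left to right, is a shift of a hydrogen from sulfur to silicon in the Lewis adduct of a silylene with a single thiol molecule, the second half of the insertion into the S-H bond, computed in the gas phase.

One swap separates the two drawings: the ethyl member has two ethyl groups where the isopropyl member has two isopropyl groups. In each member that pair sits on a single carbon, which also bears one hydrogen and is bonded to S7. The reacting atoms are S7, Si3 and H7. The changed groups therefore stand next to a reacting atom, on the carbon attached to S7, and S7 is an atom that loses a bond. Each reactant is an adduct with formal charges: S7 carries the plus charge and three substituents, namely that carbon, H7 and Si3, while Si3 carries the minus charge and two hydrogens. In both members Si3-H7 forms and S7-H7 breaks. Each product is a neutral sulfide: S7 is bonded to the same carbon and to Si3, which now has three hydrogens.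

For either member a barrier is the height above the reactant at its lowest located minimum; the energies in both media rest on the geometries optimised in the gas phase; which barrier is the lower is said only for gaps over 1.0 kcal/mol; all barriers here are electronic energies from one level, B3LYP-D3(BJ)/def2-SVP.

In the gas phase, the ethyl member has a barrier of 16.3 kcal/mol and the isopropyl member one of 15.0 kcal/mol; between the two lies a gap of 1.3 kcal/mol, the isopropyl member being the lower.

For the ethyl member the barrier in a conductor-like polarizable continuum model of toluene is 18.6 kcal/mol, for the isopropyl member it is 17.6 kcal/mol; the gap, 1.0 kcal/mol, is too close to call.

Going from the gas phase to the conductor-like model of toluene, the barrier of the ethyl member moves by +2.3 kcal/mol, that of the isopropyl member by +2.6 kcal/mol: the gap (the isopropyl member's barrier less the ethyl member's) goes from -1.3 kcal/mol to -1.0 kcal/mol and so moves by 0.3 kcal/mol.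

Over 123 counted pairs, made of 117 reactions of this class, a single barrier moves by a median of 2.1 kcal/mol, the gap of a pair by a median of 0.2 kcal/mol, signs left aside; eight of ten gaps stay within 0.4 kcal/mol; taken over the 50 pairs whose gap is called in the gas phase: the same order in the conductor-like model of toluene in 43, the other order in none, too close to call in 7; this pair is among those counted.

Should a further pair of this class come up, take the gap in the gas phase as the estimate of the gap in the conductor-like model of toluene, usually to within 0.4 kcal/mol; against a gap's 0.2 kcal/mol, a barrier's own median move is 2.1 kcal/mol: twice as much or more; none of these numbers says how accurate the continuum model is.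

Worked on this pair: a move of 0.3 kcal/mol, within the allowance of 0.4 kcal/mol; the isopropyl member has the lower barrier in the gas phase; in the conductor-like model of toluene the two are too close to call.

How often such an estimate holds was counted on some computed cases of the class; for further cases it may hold less often.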